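`CC(=O)[N-:5]/[N+:3](C)=[N:1]/C.Cl[C:9]#[CH:7]`

An acetyl group sits on N5, a methyl group on each of N3 and N1, a chlorine on C9 and a hydrogen on C7, as the reaction drawn here has them: `CC(=O)[N-:5]/[N+:3](C)=[N:1]/C.Cl[C:9]#[CH:7]>>CC(=O)[N:5]1[N:3](C)[N:1](C)[C:9](Cl)=[CH:7]1`.

The step drawn here, read from left to right, is a 1,3-dipolar cycloaddition of an azimine to an alkyne.

What are the two molecules? The azimine `C/[N:1]=[N+:3](\C)[N-:5]C(C)=O` is an open chain of three nitrogens, N5, N3 and N1. N5 carries the formal negative charge, N3 carries the formal positive charge, and N3 is drawn with a double bond to N1. The alkyne `[CH:7]#[C:9]Cl` is chloroethyne, with a triple bond between C9 and C7.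

Which bonds change? N1-C9 forms, joining the methyl-bearing end of the chain to the chlorine-bearing carbon. N5-C7 forms, joining the acetyl-bearing end to the hydrogen-bearing carbon. N1-N3 drops to a single bond, and C9-C7 is drawn as a double bond in the product.

What is the product? `CC(=O)N1C=C(Cl)N(C)N1C` is a five-membered ring of three nitrogens and two carbons, and it carries no formal charge.

Every structure stays as optimised in the gas phase; a solvent model changes the energy alone; the barriers told here are electronic energies, all at B3LYP-D3(BJ)/def2-SVP; barriers are heights above the separated molecules.

For this step the calculation gives a barrier of 6.0 kcal/mol in the gas phase and of 8.7 kcal/mol in a conductor-like polarizable continuum model of acetonitrile: a change of +2.7 kcal/mol.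

In the class as counted, 406 steps, the same change of medium shifts the barrier by +3.6 kcal/mol in the median, and by +1.4 kcal/mol to +5.9 kcal/mol in eight of ten; this step, itself counted, lies within that span.

Should a further step of the class come up, the estimate of the barrier in the conductor-like model of acetonitrile is the value in the gas phase plus 3.6 kcal/mol, plus or minus 2.3 kcal/mol, the span's greatest distance from the median; that margin is on the change of medium alone; at 2.3 kcal/mol the margin is over half of the median's 3.6 kcal/mol: the rule says which way the barrier shifts rather than how far.

Carried out on this step, the rule gives 6.0 kcal/mol plus 3.6 kcal/mol, that is 9.6 kcal/mol, while the conductor-like model of acetonitrile gives 8.7 kcal/mol; the two lie 0.9 kcal/mol apart, inside the margin; with nothing added the gap would be 2.7 kcal/mol.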